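In the step `COC(=O)[C:8]1=[CH:7][C@@H:4]2[C@@H](CC#N)C[C@H:6]1[O:5][C:3]2=O>>COC(=O)[C:8]1=[CH:6]C[C@H](CC#N)[CH:4]=[CH:7]1.O=[C:3]=[O:5]`, which bonds change, how far have they come at the transition state, and how high is the barrier?

The forecaster thought that the bridge spanning C4 and C6 would leave as carbon dioxide, and that the six-membered carbocycle would relax into a conjugated diene. As drawn, from left to right, this step is a retro-Diels-Alder loss of carbon dioxide from the bicyclic adduct of a 2-pyrone and an alkene. Three two-atom bridges link the bridgehead carbons C4 and C6. One bridge is C3 and O5, with a carbonyl oxygen on C3. The second is the ring double bond C7-C8, with the ester group on C8. The third carries the side chain that ends in the cyano group. Two bonds break, C4-C3 and C6-O5. In the same step O5-C3 gains double-bond character, C4-C7 rises to a double bond, C8-C6 rises to a double bond, and C7-C8 drops to a single bond.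

The forecaster reasoned that the two breaking bonds were of different kinds. It argued that C6-O5 should stretch further than C4-C3 at the transition state. It reasoned that the bridge oxygen should be the better leaving end, and that C4-C3 should be the stronger and less polar bond. The forecaster assumed that such a loss of carbon dioxide would go on moderate heating, and it inferred its barrier from that. It judged that the driving force would be large, and that the stability of carbon dioxide and the diene conjugated with the ester group would supply it. It expected this driving force to place the transition state midway along the path, which it called central.

Now the energies: barriers are counted from the minimum at the reactant end of the path; unless something else is named they are given in electronic energy, in the gas phase, at ωB97M-V/def2-TZVP//B3LYP-D3(BJ)/def2-SVP. The climb to the transition state comes out as a 37.4 kcal/mol barrier in electronic energy above the minimum at the reactant end of the path at ωB97M-V/def2-TZVP//B3LYP-D3(BJ)/def2-SVP in the gas phase. The blind forecast of 33.0 kcal/mol for the barrier in electronic energy above the minimum at the reactant end of the path at ωB97M-V/def2-TZVP//B3LYP-D3(BJ)/def2-SVP in the gas phase was 4.4 kcal/mol too low. Across the whole step, the calculation then gives a -5.7 kcal/mol reaction energy in electronic energy between the minima at the two ends of the path at ωB97M-V/def2-TZVP//B3LYP-D3(BJ)/def2-SVP in the gas phase.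

Next comes the geometry of the two breaking bonds. In the optimised structures, the path opens with C4-C3 at 1.53 Å at the reactant end of the path, and the transition state shows C4-C3 at 1.82 Å at the transition state. The forecast of 2.05 Å for C4-C3 was 0.23 Å too long. The carbon-oxygen bond is the other one to read. For this bond, the computed path has C6-O5 at 1.45 Å at the reactant end of the path and then C6-O5 at 2.16 Å at the transition state. The forecast of 2.28 Å for C6-O5 was 0.12 Å too long, which counts as a hit.

The remaining question is the look of the transition state. The bond orders are of Wiberg's kind, in the IAO basis and the charges are IAO charges, at B3LYP-D3(BJ)/def2-SVP. The two breaking bonds show a bond order of 0.56 for C4-C3 at the transition state and a bond order of 0.27 for C6-O5. Around them, the computed structure has a bond order of 1.30 for C4-C7, a bond order of 1.38 for C8-C6 and a bond order of 1.52 for O5-C3. The ester-bearing ring carbon and its neighbour share a bond order of 1.38 for C7-C8. On the bridge oxygen, the path opens with a charge of -0.34 e on O5 at the reactant end of the path and goes on to a charge of -0.43 e on O5 at the transition state. The bridge carbon carries a charge of 0.51 e on C3 at the reactant end of the path and then a charge of 0.53 e on C3 at the transition state. In terms of progress, C4-C3 has covered 40% of the way to its product bond order, and C6-O5 has covered 70% of the way to its product bond order. On average the two breaking bonds stand at 55% of their change in bond order. The blind forecast that the transition state would be central holds: this is a central transition state.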